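What does this step make and break, and where does it stand in its class? Drawn as `CS[C:5](=[S:9])[O:3][C@H:4](C#N)[CH3:1]>>CS[C:5]([SH:9])=[O:3].N#C[CH:4]=[CH2:1]`, the step has a cyano group and one hydrogen on C4, which also bears the methyl carbon C1 and the oxygen O3. The step drawn here, read from left to right, is a Chugaev elimination. The left side is one molecule: O3 links C4 to the thiocarbonyl carbon C5, which is double-bonded to S9 and carries a methylsulfanyl group. The right side is two molecules. One is built on C5, which holds O3 and S9, with the former H1 on S9. The other is acrylonitrile, with the cyano group on C4 and a methylene end at C1. H1 passes from C1 to S9: H1-S9 forms and H1-C1 breaks. C4-O3 breaks as well. C1-C4 rises to a double bond, O3-C5 rises to a double bond, and C5-S9 drops to a single bond. At the transition state the reacting atoms form a ring of six atoms. Reaction energies are differences between the separate, relaxed molecules of the two sides; the comparison is of electronic energies in the gas phase; both levels are run on one set of geometries, from B3LYP-D3(BJ)/def2-SVP. From B3LYP-D3(BJ)/def2-SVP to B3LYP-D3(BJ)/def2-TZVP this step's reaction energy goes from 9.9 kcal/mol to 5.1 kcal/mol; the shift is -4.8 kcal/mol. In this class, with 148 steps counted, the median shift is -5.9 kcal/mol, with eight of ten between -7.3 kcal/mol and -5.0 kcal/mol; this step is among those counted and lies over that span. On a further step of the class, the reaction energy at B3LYP-D3(BJ)/def2-TZVP is estimated as the one at B3LYP-D3(BJ)/def2-SVP less 5.9 kcal/mol; the margin is 1.4 kcal/mol, as far as that span reaches from the median; the margin is on the shift between the two levels alone, not on how accurate either level is. On this step: 9.9 kcal/mol less 5.9 kcal/mol gives 4.0 kcal/mol, where B3LYP-D3(BJ)/def2-TZVP gives 5.1 kcal/mol; 1.1 kcal/mol apart, inside the margin; a step beyond the span's end nearer the median can still lie inside the margin, which is the span's longer side.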